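At the reactant end of the path stands `C[C:2](=[CH2:7])[C-:1](c1ccoc1)[N+:3](C)=[CH2:6]`. C1 carries the negative formal charge and the furan ring, and it is bonded to C2 and N3. N3 carries the positive formal charge, a methyl group and a double bond to the methylene end C6. C2 carries a methyl group and a double bond to the methylene end C7. Read from one terminus to the other, the five atoms C7, C2, C1, N3 and C6 form an open chain.

What does the drawing make of that chain? The reaction as drawn is `C[C:2](=[CH2:7])[C-:1](c1ccoc1)[N+:3](C)=[CH2:6]>>C[C:2]1=[C:1](c2ccoc2)[N:3](C)[CH2:6][CH2:7]1`. As drawn, from left to right, this step is a 1,5-electrocyclisation of a C-vinyl azomethine ylide.

Which bonds must change for a ring to close? C6 and C7, the two ends of the chain, are joined in the product, and C6-C7 is the new bond. The product `C[C:2]1=[C:1](c2ccoc2)[N:3](C)[CH2:6][CH2:7]1` holds a five-membered ring and bears no formal charge. In the drawing, N3-C6 drops to a single bond, C2-C7 drops to a single bond, and C1-C2 rises to a double bond. In the ring, N3 is bonded to C1 and C6, C6 to C7, C7 to C2 and C2 to C1, and C1-C2 is the one double bond of the ring. C1 keeps the furan ring, while C2 and N3 keep their methyl groups.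

Now comes the path itself, from the reactant end to the product end. Unless something else is named, an energy here is an electronic energy at B3LYP-D3(BJ)/def2-SVP in the gas phase and a barrier is counted from the minimum at the reactant end of the path. By bond order is meant the Wiberg bond order in the IAO basis. Where does the transition state lie? The transition state is reached at 29% of the stretch of the path in which the bonds change. Along the path the bonds change in one stage.

What do the energy and the distance between C6 and C7 come to at that point? Once 29% of the stretch of the path in which the bonds change lies behind, the electronic energy at B3LYP-D3(BJ)/def2-SVP in the gas phase has come to 7.4 kcal/mol above the minimum at the reactant end of the path; C6-C7 measures 2.47 Å (bond order 0.38).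

What barrier does that make for the step? The step has a barrier of 7.4 kcal/mol above the minimum at the reactant end of the path, in electronic energy at B3LYP-D3(BJ)/def2-SVP in the gas phase. Beside it stands a barrier of 7.9 kcal/mol above the minimum at the reactant end of the path, in electronic energy at ωB97M-V/def2-TZVP//B3LYP-D3(BJ)/def2-SVP in the gas phase.

Is the transition state early or late? Early or late is judged here by the bond order: the forming bond has come 28% of its way at the transition state (early under 40%, late over 60%), which makes it early; the place on the way, in per cent of the stretch, is a second measure.

Where along the stretch is C6-C7 half changed? C6-C7 is half changed at 46% of the stretch of the path in which the bonds change.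

And how do C6 and C7 stand near the close of the stretch in which the bonds change? Once 98% of the stretch of the path in which the bonds change lies behind, the electronic energy at B3LYP-D3(BJ)/def2-SVP in the gas phase has come to 30.0 kcal/mol below the minimum at the reactant end of the path; C6-C7 measures 1.69 Å (bond order 0.96). The path goes on beyond the point at 98% of that stretch: the energy there is still 15.8 kcal/mol above the minimum at the product end of the path. The calculation gives a reaction energy of -45.8 kcal/mol between the minima at the two ends of the path, in electronic energy at B3LYP-D3(BJ)/def2-SVP in the gas phase.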